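`O=c1o[cH:3][cH:7][cH:9][cH:2]1.Cc1ccc([CH:1]=[CH2:6])cc1>>Cc1ccc([C@H:1]2[C@@H:2]3C(=O)O[C@@H:3]([CH:7]=[CH:9]3)[CH2:6]2)cc1`

`O=c1o[cH:3][cH:7][cH:9][cH:2]1.FC(F)(F)[CH:1]=[CH2:6]>>O=C1O[C@@H:3]2[CH:7]=[CH:9][C@H:2]1[C@@H:1](C(F)(F)F)[CH2:6]2`

As drawn, from left to right, either reaction is a Diels-Alder reaction of a 2-pyrone with an alkene.

Both the 4-methylphenyl member and the trifluoromethyl member start from the same pyrone, a ring of six atoms, five carbons and one oxygen, with a carbonyl group on the carbon next to the ring oxygen. Going round the drawn ring from the oxygen, the atoms run C3, C7, C9, C2, and the carbonyl carbon closes the ring. Each alkene has the same bare methylene end, C6, and a second carbon, C1, that carries one hydrogen and the group. Two bonds form in both reactions: C2-C1 and C3-C6. No bond breaks as drawn. C1-C6 drops to a single bond, C2-C9 and C7-C3 each drop to a single bond, and C9-C7 rises to a double bond.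

The one group that is changed stands directly on C1, an atom that gains a bond. In the 4-methylphenyl member it is a benzene ring joined to C1, with a methyl group at the ring position opposite that link. In the trifluoromethyl member it is a carbon bearing three fluorines, joined to C1.

Each product is a bridged lactone. A carbocycle of six ring atoms with one double bond has an ester link running across it between two opposite ring carbons. The changed group sits on C1, which is now bonded to C2, the bridgehead that carries the carbonyl carbon.

A barrier means, for both members, the height above the separated molecules; the numbers compared are electronic energies at B3LYP-D3(BJ)/def2-SVP; both media are asked on one set of geometries, optimised in the gas phase; gaps of 1.0 kcal/mol or less are left uncalled.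

For the 4-methylphenyl member the barrier in the gas phase is 13.3 kcal/mol, for the trifluoromethyl member it is 14.4 kcal/mol: the two lie 1.1 kcal/mol apart, and the 4-methylphenyl member has the lower barrier.

In a conductor-like polarizable continuum model of toluene the barrier is 13.3 kcal/mol for the 4-methylphenyl member and 14.7 kcal/mol for the trifluoromethyl member; the gap is 1.4 kcal/mol, and the lower barrier is the 4-methylphenyl member's.

The barriers move by 0.0 kcal/mol for the 4-methylphenyl member and by +0.3 kcal/mol for the trifluoromethyl member between the gas phase and the conductor-like model of toluene; the trifluoromethyl member's barrier less the 4-methylphenyl member's makes a gap of +1.1 kcal/mol before the change and of +1.4 kcal/mol after, a move of 0.3 kcal/mol.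

Over 178 counted pairs, made of 125 reactions of this class, a gap moves by 0.3 kcal/mol in the median where a barrier moves by 0.3 kcal/mol (sizes alone), and by 0.6 kcal/mol or less in eight pairs of ten; 128 of the pairs have a gap that is called in the gas phase: in the conductor-like model of toluene the order is kept in 120 of these, turned round in none and too close to call in 8; this pair is one of those counted.

If a further pair of this class is in question, carry the gap over from the gas phase to the conductor-like model of toluene unchanged and allow 0.6 kcal/mol, which covers eight cases of ten; the barriers themselves move no further in this class: 0.3 kcal/mol in the median against 0.3 kcal/mol; these numbers are on the change of medium alone, not on how true the continuum model is.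

Worked on this pair: a move of 0.3 kcal/mol, within the 0.6 kcal/mol that eight of ten keep; the order of the two holds, with the 4-methylphenyl member the lower in the gas phase as in the conductor-like model of toluene.

How often such an estimate holds was counted on some computed cases of the class; for further cases it may hold less often.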